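`C[C:5]([CH:3]=[CH2:6])=[CH2:8].O=C1C=C(Cl)C(=O)[CH:2]=[CH:1]1`

One group separates the two reactions: the group on C5 of the diene is methyl in `[CH2:6]=[CH:3][C:5](=[CH2:8])C` and fluoro in `C=CC(=C)F`. Both dienes meet the partner `O=C1[CH:1]=[CH:2]C(=O)C(Cl)=C1`.

Where does that group sit relative to the reacting atoms? The product ring has six atoms: C1, C2, C6, C3, C5 and C8. C6-C2 and C8-C1 are the two new bonds. C3-C5 rises to a double bond, while C5-C8, C6-C3 and C2-C1 each drop to a single bond. C5 takes no new partner, then, but it lies inside the new ring, and one of its neighbours, C8, takes a new bond to C1.

Three questions stand open. Does the change of group touch the barrier, and by how much? What happens to the new bond at C8, and to the one at the other end of the diene? Does the charge on any reacting atom differ?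

The barrier comes first, and the convention needs stating: the level is ωB97M-V/def2-TZVP//B3LYP-D3(BJ)/def2-SVP in the gas phase and the energies are given in electronic energy, unless something else is named; a barrier is counted from the separated molecules. In the calculation, going from the fluoro member to the methyl member lowers the barrier in electronic energy above the separated molecules at ωB97M-V/def2-TZVP//B3LYP-D3(BJ)/def2-SVP in the gas phase by 2.5 kcal/mol, from 14.3 kcal/mol to 11.8 kcal/mol. The geometries carry barriers of their own, and the barrier in electronic energy above the separated molecules at B3LYP-D3(BJ)/def2-SVP in the gas phase for the methyl member, 4.8 kcal/mol, is lower than that for the fluoro member, 7.5 kcal/mol.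

Now the transition states themselves. For what comes next, by bond order is meant the Wiberg bond order in the IAO basis, by charge the IAO charge, at B3LYP-D3(BJ)/def2-SVP. As for the position along the path, the transition state is early in both members.

C8 stands next to C5, and its new bond to C1 is the one to look at now. How does C8-C1 compare with C6-C2 in the methyl member? The optimised structure answers: C8-C1 at the transition state of the methyl member, 2.19 Å, is shorter than C6-C2, 2.30 Å. And in the fluoro member? There, C6-C2 at the transition state of the fluoro member, 2.28 Å, is longer than C8-C1, 2.20 Å. Set across the two members, the two members are about the same in the C6-C2 distance, the C8-C1 distance, the charge on C6, the charge on C2 and the charge on C1, all at the transition state.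

Where does the step end? The product holds both new bonds, and the reaction energy in electronic energy between the separate, relaxed molecules of the two sides at ωB97M-V/def2-TZVP//B3LYP-D3(BJ)/def2-SVP in the gas phase for the fluoro member, -45.0 kcal/mol, and that for the methyl member, -46.0 kcal/mol, are about the same.

One reacting atom stays outside those comparisons, the carbon beside the group. Computed at the transition states, the charge on C8 at the transition state of the methyl member, -0.24 e, is more positive than that at the transition state of the fluoro member, -0.28 e.

Does the charge on C8 go along with the barrier here?

In this pair the lower barrier in electronic energy above the separated molecules at ωB97M-V/def2-TZVP//B3LYP-D3(BJ)/def2-SVP in the gas phase goes with the less negative charge on C8 at the transition state.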